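Which bonds change in the step `CC[C@H]1[C@H](C=O)[C@@H:6]2[CH:1]=[N:9][C@@:8]1(C)[N:2]=[N:5]2>>CC[C@H]1[C@H](C=O)[CH:6]=[CH:1][N:9]=[C:8]1C.[N:5]#[N:2]`, and what correction links the two reaction energies computed for it?

The step drawn here, read from left to right, is a retro-Diels-Alder loss of dinitrogen from the bridged adduct of an azine and an alkene or allene.

C8-N2 and N5-C6 have to be broken, and no bond has to be made between atoms that are apart in the reactant. That reactant, `CC[C@H]1[C@H](C=O)[C@@H:6]2[CH:1]=[N:9][C@@:8]1(C)[N:2]=[N:5]2`, is a single bicyclic molecule whose two bridgehead carbons are joined by three bridges of two atoms each. C6 and C8 are those bridgeheads. One bridge consists of N2 and N5, doubly bonded to each other, and a second consists of C1 and N9, likewise doubly bonded. The third consists of two saturated carbons, the one bonded to C6 bearing the formyl group and the one bonded to C8 bearing the ethyl group. A methyl group stands on C8, and C6 and C1 each carry one hydrogen.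

The product side holds two separate molecules. One is dinitrogen, `[N:5]#[N:2]`, made up of N2 and N5, and here N2-N5 rises to a triple bond. The other, `CC[C@@H]1[C:8](C)=[N:9][CH:1]=[CH:6][C@H]1C=O`, is a six-membered ring holding one nitrogen. In that ring, C8-N9 rises to a double bond, C6-C1 rises to a double bond, and C1-N9 drops to a single bond.

Both reaction energies are differences between the separate, relaxed molecules of the two sides, product side less reactant side; the class is one in which one molecule becomes two; the geometries, the harmonic frequencies and the energies all come from one level, B3LYP-D3(BJ)/def2-SVP in the gas phase. This step's reaction energy is -32.9 kcal/mol in electronic energy and -36.9 kcal/mol with zero-point energy: a correction of -4.0 kcal/mol. Every vibration keeps some energy even at absolute zero, its zero-point energy; one molecule ends as two, so some vibrations have turned into free motion, and the product side holds less zero-point energy. Whatever the class, over 8,144 computed steps in which one molecule becomes two, the largest with 24 non-hydrogen atoms, around a median of -3.8 kcal/mol, four in five of the corrections lie from -5.0 kcal/mol to -2.4 kcal/mol; so a step of no known class is estimated by its electronic reaction energy less 3.8 kcal/mol, with 1.4 kcal/mol as the margin. Set apart as this class, 538 counted steps show a median correction of -4.1 kcal/mol, with -4.4 kcal/mol to -3.8 kcal/mol for four in five; the step told here stands inside that range. For a further step of the class: take 4.1 kcal/mol off its electronic reaction energy to obtain the one with zero-point energy; margin 0.3 kcal/mol, that range's farthest reach from its median; neither margin says how accurate a reaction energy is at this level: each measures the spread of the correction. This step by the coarser rule: -36.7 kcal/mol, against -36.9 kcal/mol from the calculation, a gap of 0.2 kcal/mol, inside that rule's margin of 1.4 kcal/mol. The class's rule, worked likewise: -32.9 kcal/mol less 4.1 kcal/mol gives -37.0 kcal/mol, 0.1 kcal/mol from the computed -36.9 kcal/mol, inside the class's margin of 0.3 kcal/mol; on this step the class's rule is the closer of the two.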